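What the forecaster had in front of it was the drawn structures, the bonds that change, the level of theory, the medium and the question asked; it had no number from the calculation, neither an energy nor a length nor an orbital level.

The step as drawn is `[CH2:7]=[NH+:6][CH2-:2].C[C:5](C1CCC1)=[CH2:9]>>C[C@:5]1(C2CCC2)[CH2:2][NH:6][CH2:7][CH2:9]1`. The step drawn here, read from left to right, is a 1,3-dipolar cycloaddition of an azomethine ylide to an alkene. Partner A is `[CH2:7]=[NH+:6][CH2-:2]`, which bears C2, N6 and C7, and partner B is `[CH2:9]=[C:5](C)C1CCC1`, which bears C5 and C9.

Read off the drawing, partner A is a chain of three heavy atoms, with a formal positive charge on N6, a formal negative charge on C2 and a double bond between N6 and C7. Partner B has a double bond between C5 and C9. C5 carries a methyl group and a cyclobutyl ring, and C9 is a bare methylene end. In the product, N6 carries a hydrogen and has single bonds to C2 and C7. C5 is now a quaternary carbon, and C2, N6, C7, C9 and C5 make up a ring of five atoms. Two bonds form, C7-C9 and C2-C5. C7-N6 drops to a single bond, and C9-C5 drops to a single bond.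

The forecaster reasoned that the unsubstituted dipole should be a strongly reactive partner with a low intrinsic barrier. It reasoned that the main penalty should come from the two alkyl groups on the fully substituted C5. The forecaster judged that these two influences would fix the height of the barrier above the complex of the two partners. The forecaster reasoned that bond formation would run ahead at the bare methylene C9. It expected C7-C9 to be the shorter forming bond at the transition state, and it expected C2-C5 to lag behind. The forecaster reasoned that the step should be strongly exothermic because two pi bonds would become two sigma bonds. It concluded that the transition state should resemble the reactants and be early.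

The calculation supplies what the drawing cannot. Its saddle point on this path carries a single imaginary frequency of 297i cm-1, and of the stretching of the two forming bonds in the imaginary mode, C7-C9 makes up 50%. Unless the sentence names something else, read every energy as electronic energy at ωB97M-V/def2-TZVP on geometries from B3LYP-D3(BJ)/def2-SVP in the gas phase and every barrier as measured from the complex of the two partners. The height of that saddle point comes out as a barrier of 6.8 kcal/mol at ωB97M-V/def2-TZVP//B3LYP-D3(BJ)/def2-SVP in the gas phase, in electronic energy, above the complex of the two partners. The blind forecast of 11.0 kcal/mol for the barrier in electronic energy above the complex of the two partners at ωB97M-V/def2-TZVP//B3LYP-D3(BJ)/def2-SVP in the gas phase came out 4.2 kcal/mol too high.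

The energy at the saddle point can be taken apart by partner. Reshaping the two partners has its price: the electronic distortion energy of partner A at B3LYP-D3(BJ)/def2-SVP in the gas phase, 6.0 kcal/mol, and that of partner B, 6.3 kcal/mol, are about the same. Alongside it stands an electronic interaction energy of -11.9 kcal/mol between the two distorted partners at the transition state at B3LYP-D3(BJ)/def2-SVP in the gas phase. Among the frontier orbitals, the gap from the HOMO of partner A to the LUMO of partner B at B3LYP-D3(BJ)/def2-SVP, 4.8 eV, is smaller than the gap from the HOMO of partner B to the LUMO of partner A at B3LYP-D3(BJ)/def2-SVP, 6.7 eV. The path as a whole comes with a -67.1 kcal/mol reaction energy at ωB97M-V/def2-TZVP//B3LYP-D3(BJ)/def2-SVP in the gas phase, in electronic energy, between the minima at the two ends of the path.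

The geometry of the saddle point can now be read one forming bond at a time. The optimised structure has C7-C9 at 2.49 Å at the transition state. The forecast of 2.20 Å for C7-C9 came out 0.29 Å too short. On the substituted side, the same structure has C2-C5 at 2.48 Å. The forecast of 2.45 Å for C2-C5 came out 0.03 Å too short, which counts as a hit. For scale, the path ends with C7-C9 at 1.55 Å at the product end of the path and C2-C5 at 1.56 Å.

By bond order is meant the Wiberg bond order in the IAO basis, by charge the IAO charge, at B3LYP-D3(BJ)/def2-SVP. Between the partners, partner A has given up 0.12 e of charge at the transition state, and partner B has taken up 0.12 e of charge at the transition state. The electronic structure of the saddle point shows a C7-C9 bond order of 0.26 at the transition state and a C2-C5 bond order of 0.24. The bonds of the two partners stand at a C7-N6 bond order of 1.35, an N6-C2 bond order of 1.34 and a C9-C5 bond order of 1.65. On average the two forming bonds stand at 25% of their change in bond order, and C7-C9 and C2-C5 are about equally far along at the transition state. The blind forecast that the transition state would be early holds: the transition state is early.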